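The bonds to be made and broken stand in the labelled reaction `CCC[NH2+:6][BH3-:8].C1C[C:7](=[O:5])C1>>CCC[NH:6][BH2:8].C1C[CH:7]([OH:5])C1`: H6-O5 and H8-C7 form, H6-N6 and B8-H8 break. The step drawn here, read from left to right, is a transfer of two hydrogens from an amine borane to a carbonyl group.

On the left, `CCC[NH2+:6][BH3-:8]` carries both hydrogens that travel: H6 on N6 and H8 on B8. N6 also bears the propyl chain and a formal positive charge, and B8 bears a formal negative charge along with two further hydrogens. The other molecule on the left, `C1C[C:7](=[O:5])C1`, is a ketone in a four-membered carbon ring: C7 belongs to the ring and is doubly bonded to O5. On the right, `CCC[NH:6][BH2:8]` keeps N6 joined to B8 with the formal charges gone, and `C1C[CH:7]([OH:5])C1` holds the former H6 on O5 and the former H8 on C7. C7-O5 drops to a single bond. So H6 passes from N6 to O5, and H8 passes from B8 to C7. The amine borane gives up both hydrogens and the ketone takes up both, and the drawing alone leaves the timing and the height of the path open.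

To follow the atoms along the path, two conventions are needed. Unless something else is named, barriers are counted from the complex of the two partners and given in electronic energy, in the gas phase, at B3LYP-D3(BJ)/def2-SVP. The bond orders are of Wiberg's kind, in the IAO basis.

The path has a single stage. The bonds to watch along it are the four at H6 and H8: H6-N6 and H6-O5 at the one atom, B8-H8 and H8-C7 at the other. 2% of the way along the stretch of the path in which the bonds change, the electronic energy at B3LYP-D3(BJ)/def2-SVP in the gas phase lies 6.5 kcal/mol above the complex of the two partners; H6-O5 measures 1.69 Å (bond order 0.09), H8-C7 measures 2.03 Å (0.05), H6-N6 measures 1.04 Å (0.80), B8-H8 measures 1.22 Å (0.91).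

How high does the path climb to its saddle point? The calculation arrives at a barrier that comes to 15.0 kcal/mol above the complex of the two partners, in electronic energy at B3LYP-D3(BJ)/def2-SVP in the gas phase, and beside it stands a barrier that comes to 18.8 kcal/mol above the complex of the two partners, in electronic energy at ωB97M-V/def2-TZVP//B3LYP-D3(BJ)/def2-SVP in the gas phase.

Where does the transition state lie? The transition state lies at 38% of the stretch of the path in which the bonds change. Judged by how far the bond changes have come, the transition state is early. Do the two bonds at H6 change together or one after the other? Along the path H6-O5 and H6-N6 change together. How do these two bonds stand at the transition state itself? H6-O5 and H6-N6 are about equally far along at the transition state. And the two bonds at H8? B8-H8 and H8-C7 are about equally far along at the transition state. How do B8-H8 and H6-N6 compare there? B8-H8 is further along than H6-N6 at the transition state.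

Past the transition state, the eye returns to H6-O5 and H8-C7, and to H6-N6 and B8-H8 beside them. 75% of the way along the stretch of the path in which the bonds change, the electronic energy at B3LYP-D3(BJ)/def2-SVP in the gas phase lies 0.5 kcal/mol below the complex of the two partners; H6-O5 measures 0.98 Å (bond order 0.77), H8-C7 measures 1.11 Å (0.82), H6-N6 measures 1.80 Å (0.10), B8-H8 measures 1.71 Å (0.12). The point at 75% of that stretch is not the path's end: its energy stands 9.2 kcal/mol above the minimum at the product end of the path. The step has a reaction energy that comes to -9.7 kcal/mol between the minima at the two ends of the path, in electronic energy at B3LYP-D3(BJ)/def2-SVP in the gas phase.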